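How high is the barrier to turning this amide? I go to the drawing first.

`C1C(CCCC1)[CH2:3][C:6](=[O:7])[NH:4][c:5]1c2c(nc(cc2)Cl)cc[cH:2]1`

I see a quinoline ring system with a chlorine on its nitrogen-bearing ring. C5 belongs to the other ring, and C2 sits beside it. C5 is bonded to N4. N4 also holds H4 and C6. C6 carries O7 and C3, and C3 leads through its chain to a cyclohexyl ring. Energies and coordinates were produced by the neural network potential OrbMol v2. I fix my eye on C6-N4. The motion is a turn about the carbon-nitrogen bond in an N-aryl amide. I now list what the drawing leaves open. Which group keeps O7 company as the bond turns? How do the groups on N4 stand at the top? Does C6-N4 stretch there? Does N4 pucker? Does the aryl ring stay put?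

I start with the first question. The side of O7 is held by H4 before the turn and by C5 after the turn. The second follows. At the saddle point both groups on N4 lean toward O7, one on each face of the carbonyl plane. The numbers trace the path. The dihedral angle O7-C6-N4-H4 reads 73° at the saddle, against about -5° before the turn and about 180° after the turn. The dihedral angle O7-C6-N4-C5 moves from about 180° before the turn to -59° at the saddle and to about 0° after the turn. On to the third question. C6-N4 runs from 1.37 Å before the turn to 1.45 Å at the saddle and to 1.38 Å after the turn. C6-O7 passes from 1.22 Å before the turn to 1.20 Å at the transition state and to 1.21 Å after the turn. C6-C3 passes from 1.51 Å through 1.50 Å at the saddle point to 1.51 Å. The fourth comes next. Before the turn the sum of the three bond angles at N4 is 360°, at the saddle point about 340°, after the turn 360°. The last question remains. N4-C5 turns as well on the way. Before the turn the tilt about N4-C5, counted from flat, is about 75°, at the transition state about 20°, after the turn about 30°.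

That settles the shape. Gas-phase electronic energy is meant, counted from the starting form. The path crosses a saddle point 15.0 kcal/mol above the start. The barrier belongs to one initial conformer. The end lies at 0.0 kcal/mol against the start, which counts as level. I add a note on the method. The potential approximates ωB97M-V in def2-TZVPD. My last note concerns the route. Just one of the two paths over the top was followed.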